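Begin with what the drawings show, and claim nothing beyond them. In `CO[C:4](C)=[C:5]=O` the carbon C4 carries a methoxy group and a methyl group, and it is double-bonded to C5, the central carbon of the ketene, which in turn is double-bonded to its oxygen. In `[O:9]=[CH:1]C(F)F` the carbon C1 carries one hydrogen and a difluoromethyl group, and it is double-bonded to O9. The product is a lactone with a four-membered ring. Two bonds form: C4-C1 forms and C5-O9 forms. Meanwhile C4-C5 drops to a single bond and C1-O9 drops to a single bond. The labelled reaction is `CO[C:4](C)=[C:5]=O.FC(F)[CH:1]=[O:9]>>CO[C@@:4]1(C)[C:5](=O)[O:9][C@H:1]1C(F)F`.

Both paths make these same bonds, and they go by the names of their products. The cis lactone path ends at `CO[C@@:4]1(C)[C:5](=O)[O:9][C@H:1]1C(F)F`, the trans lactone path at `CO[C@@:4]1(C)[C:5](=O)[O:9][C@@H:1]1C(F)F`. As drawn, the two products carry the same arrangement at C4 and the opposite arrangement at C1. The drawings stop there. What has to be known? How far has the new carbon-carbon bond come at each transition state? How high does each barrier stand above the shared starting molecules? And if the barriers differ, in what do the two transition states differ?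

A claim about how far a bond has come needs a defined measure: by bond order is meant the Wiberg bond order in the IAO basis, by charge the IAO charge, at B3LYP-D3(BJ)/def2-SVP. Take the cis lactone path as the opening case: C4-C1 has covered 35% of the way to its product bond order at the transition state of the cis lactone path. Put the same question to the other product: C4-C1 has covered 29% of the way to its product bond order at the transition state of the trans lactone path. Where do the saddle points stand on the way from the reactants to the lactones? The transition state is early in both paths.

Next comes the question of height, and an energy means nothing until its terms are fixed. Here barriers are counted from the separated molecules; unless something else is named they are given in electronic energy, in the gas phase, at ωB97M-V/def2-TZVP//B3LYP-D3(BJ)/def2-SVP. How high are the two barriers? Side by side, going from the trans lactone path to the cis lactone path raises the barrier in electronic energy above the separated molecules at ωB97M-V/def2-TZVP//B3LYP-D3(BJ)/def2-SVP in the gas phase by 6.0 kcal/mol, from 13.7 kcal/mol to 19.7 kcal/mol. For the fork itself, the trans lactone path is favoured over the cis lactone path, of the paths computed.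

A sceptic looks at the end points next. What do the two lactones show, measured from the same starting molecules? The reaction energy in electronic energy between the separate, relaxed molecules of the two sides at ωB97M-V/def2-TZVP//B3LYP-D3(BJ)/def2-SVP in the gas phase on the trans lactone path, -47.6 kcal/mol, and that on the cis lactone path, -47.9 kcal/mol, are about the same.

Then the transition states themselves. Which atoms carry a different charge in the two structures? The charge on C4 at the transition state of the trans lactone path, 0.08 e, is more negative than that at the transition state of the cis lactone path, 0.11 e. The oxygen of `[O:9]=[CH:1]C(F)F` gets that check too: the charge on O9 at the transition state of the trans lactone path, -0.46 e, is more positive than that at the transition state of the cis lactone path, -0.49 e. And the remaining measures of the two saddle points? The two paths are about the same in the share of its change in bond order that C5-O9 has made, the charge on C5 and the charge on C1, all at the transition state.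

One check remains. What does the method used for the geometries give for the two barriers? The barrier in electronic energy above the separated molecules at B3LYP-D3(BJ)/def2-SVP in the gas phase on the cis lactone path, 14.8 kcal/mol, is higher than that on the trans lactone path, 8.7 kcal/mol.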